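`O=[S@@:6](c1ccoc1)[O:7][CH2:8][C:3](Cl)=[CH2:4]`

Which has moved further at the saddle point, the C8-O7 bond that has to break or the C4-S6 bond that has to form?

I start from the drawing: `O=[S@@:6](c1ccoc1)[O:7][CH2:8][C:3](Cl)=[CH2:4]>>O=[S:6](c1ccoc1)([CH2:4][C:3](Cl)=[CH2:8])=[O:7]`.

As drawn, from left to right, this step is a [2,3] rearrangement of an allyl sulfinate to an allyl sulfone.

I read the left side atom by atom. S6 carries a doubly bonded oxygen, the furan ring and O7. O7 is tied to the methylene carbon C8. C8 is joined to C3, the carbon with the chlorine. C3 is double-bonded to the methylene end C4.

Now the right side. S6 holds C4 and two doubly bonded oxygens. The carbon double bond lies between C3 and C8. So one bond forms, C4-S6, and one breaks, C8-O7. C4-C3 drops to a single bond. C3-C8 rises to a double bond. O7-S6 rises to a double bond as well. The chlorine and the furan ring stay where they are.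

That gives me my questions. How stretched are the two bonds at the saddle point? Do they change in step? Where does the charge go?

At the transition state the reacting atoms form a ring of five atoms: S6, O7, C8, C3 and C4. The optimised structure has 2.53 Å for C4-S6 and 2.01 Å for C8-O7 at the transition state. For scale, I take a C8-O7 distance of 1.42 Å at the reactant end of the path and a C4-S6 distance of 1.84 Å at the product end of the path.

I need bond orders next. Bond orders are Wiberg bond orders in the IAO basis and charges are IAO charges, at B3LYP-D3(BJ)/def2-SVP. The saddle point carries a C4-S6 bond order of 0.23 at the transition state and a C8-O7 bond order of 0.40. C4-S6 has covered 31% of the way to its product bond order. C8-O7 has covered 58% of the way to its product bond order. That settles my opening question: at the transition state, C8-O7 is further along than C4-S6. On the sequence along the path, along the path C8-O7 changes before C4-S6.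

On to the allyl frame. Here I find a C4-C3 bond order of 1.48 at the transition state beside a C3-C8 bond order of 1.38.

Now the charge. I compare O7 with a charge of -0.56 e at the reactant end of the path with O7 with a charge of -0.73 e at the transition state. At sulfur, I compare S6 with a charge of 1.25 e at the reactant end of the path with S6 with a charge of 1.48 e at the transition state.

Where does the saddle point lie between the two ends? The two forming and breaking bonds have made 44% of their change in bond order on average, and the transition state is central. I also check the profile: the path runs in one stage.

How high is the climb? The setting, unless another is named: electronic energy, ωB97M-V/def2-TZVP//B3LYP-D3(BJ)/def2-SVP, the gas phase, with a barrier measured from the reactant at its lowest located minimum. The calculation gives a 41.1 kcal/mol barrier above the reactant at its lowest located minimum, in electronic energy at ωB97M-V/def2-TZVP//B3LYP-D3(BJ)/def2-SVP in the gas phase.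

Where does the step end? It closes with a -10.2 kcal/mol reaction energy between the reactant and the product, each at its lowest located minimum, in electronic energy at ωB97M-V/def2-TZVP//B3LYP-D3(BJ)/def2-SVP in the gas phase.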